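The forecaster could see the structures and the bonds marked to change. It could see no number of the calculation. I begin where it began, with the drawing: `c1ccccc1C[C@H]([C:4]([O-:1])=O)Oc1c(cccc1)F.[CH2:2](C=C)[Br:5]>>c1ccccc1C[C@@H](Oc1c(cccc1)F)[C:4](=O)[O:1][CH2:2]C=C.[Br-:5]`.

What happens here is a substitution of halide by a carboxylate.

I read the atoms one at a time. O1 is one of the two oxygens on C4, and it carries the negative charge of the substrate. C2 is the methylene carbon of the allyl bromide, and it bears Br5. Two drawn changes follow from that: O1-C2 forms and C2-Br5 breaks. In the product, C4 belongs to an ester group and Br5 stands alone as bromide.

Now the forecast, in brief. The forecaster reasoned that O1 would attack C2 and expel bromide in one step. It reasoned that charge spread over two oxygens would make the carboxylate a fairly weak nucleophile. It expected the aryloxy substituent and its fluorine to weaken that nucleophile slightly. The forecaster argued that the vinyl group should bring the barrier somewhat below that of a simple primary carbon. The forecaster thought bromide a good leaving group. It expected free energy corrections to be small. From these points the barrier was thought to be moderate, and the forecaster concluded with one figure for it.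

For the two lengths, the forecaster reasoned that an exothermic step should have a somewhat early transition state. It thought a carboxylate should need substantial approach even so. It expected C2-Br5 to stretch and O1-C2 to stay well beyond its final length.

I leave the forecast there and turn to the calculation.

The source of both energies and geometries is OrbMol v2, a neural network potential. For the energies, barriers count from the two partners' complex, as gas-phase free energy (Grimme's treatment of low modes, at 298 K and 1 atm), where nothing else is named.

My first question is how high the step stands. The computation finds a 14.1 kcal/mol barrier. The blind guess of 13.0 kcal/mol for the barrier came out 1.1 kcal/mol too low. The path started from one initial conformer.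

Next I ask what the bonds look like at the saddle point. GFN2-xTB yielded the Wiberg bond orders and the charges. For the two bonds on the drawn list, I read a bond order of 0.27 for O1-C2 at the saddle point and a bond order of 0.49 for C2-Br5. One bond of the carboxylate belongs here too, with a bond order of 1.40 for C4-O1.

Now the angle at the reacting carbon: the computed structure has O1-C2-Br5 at 166° at the transition state.

Then the charge on each partner. The substrate has given up charge at the transition state, and the allyl bromide has taken up charge at the transition state.

Last come the lengths. I take the breaking bond, and the calculation returns C2-Br5 at 1.98 Å at the path's reactant end. Beside it stands C2-Br5 measuring 2.47 Å at the transition state. The guess of 2.37 Å for C2-Br5 lay 0.10 Å too short.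

I take the forming bond from the other side, with O1-C2 of length 1.44 Å at the end of the path. Opposite that stands O1-C2 measuring 2.08 Å in the transition state. The forecast of 2.05 Å for O1-C2 was 0.03 Å too short. The potential was fitted to ωB97M-V with def2-TZVPD.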